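A methyl group, a ring carbonyl, a ring oxygen and a thiophene ring all sit on or next to the reacting atoms in `C[c:7]1[cH:9][cH:3]c(=O)o[cH:4]1.c1csc([C:1]#[CH:2])c1>>C[C:7]1=[CH:9][C@@H:3]2C(=O)O[C@H:4]1[CH:2]=[C:1]2c1cccs1`. The step drawn here, read from left to right, is a Diels-Alder reaction of a 2-pyrone with an alkyne.

The pyrone `C[c:7]1[cH:9][cH:3]c(=O)o[cH:4]1` is a six-membered ring of five carbons and one oxygen. Its four reacting carbons stand in a row: C3, C9, C7, C4. C3 carries a hydrogen and is bonded to the carbonyl carbon of the ring. C4 carries a hydrogen and is bonded to the ring oxygen. C9 carries a hydrogen, and C7 carries the methyl group. Written with localised bonds, the ring has double bonds at C3-C9 and C7-C4 and a single bond at C9-C7.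

The alkyne `[CH:2]#[C:1]c1cccs1` brings two reacting carbons, C1 and C2, joined by a triple bond. C1 carries the thiophene ring, attached through the ring carbon next to sulfur. C2 is the terminal carbon and keeps its hydrogen.

Two bonds form: C3-C1 and C4-C2. The triple bond C1-C2 becomes a double bond. C3-C9 drops to a single bond, C7-C4 drops to a single bond, and C9-C7 rises to a double bond.

The product `C[C:7]1=[CH:9][C@@H:3]2C(=O)O[C@H:4]1[CH:2]=[C:1]2c1cccs1` has a new six-membered carbon ring, bridged across C3 and C4 by the carbonyl carbon and the ring oxygen. C3 now bears C1 as well as its hydrogen, the carbonyl carbon and C9, and C4 bears C2 as well as its hydrogen, the ring oxygen and C7.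

On geometries from B3LYP-D3(BJ)/def2-SVP throughout: electronic energies in the gas phase, with barriers from the separated molecules. This step's barrier reads 16.1 kcal/mol at B3LYP-D3(BJ)/def2-SVP and 19.4 kcal/mol at B3LYP-D3(BJ)/def2-TZVP, a move by +3.3 kcal/mol. Over 30 steps of the class, computed alike, that change has a median of +3.6 kcal/mol; its middle eight tenths run from +3.1 kcal/mol to +4.8 kcal/mol: this step lies inside that span. Add the class's median to a barrier at B3LYP-D3(BJ)/def2-SVP: in eight of ten or more of these steps the sum lay within 1.2 kcal/mol of the barrier at B3LYP-D3(BJ)/def2-TZVP; on a next step of the class allow for as much. On this step itself 16.1 kcal/mol with the median added gives 19.7 kcal/mol, 0.3 kcal/mol from the 19.4 kcal/mol at B3LYP-D3(BJ)/def2-TZVP: within that allowance; taken as it is, the barrier at B3LYP-D3(BJ)/def2-SVP misses that at B3LYP-D3(BJ)/def2-TZVP by 3.3 kcal/mol; this step is itself among the 30 steps counted.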